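Notes to self on the methyl shift in `C=N/C=C(/C)N`. With labels: `C=N/[CH:1]=[C:8](\[NH2:3])[CH3:6]`. Read off the drawing: C8 carries the amino nitrogen N3 and the methyl carbon C6, and it is double-bonded to C1. C1 bears one hydrogen and is attached to the nitrogen of the terminal imine group. The product is `C=N[CH:1]([C-:8]=[NH2+:3])[CH3:6]`. There the methyl carbon sits on C1, while C8 keeps only C1 and N3 as neighbours and is drawn with a negative formal charge, N3 with a positive one.

What has to happen, bond by bond: C6-C1 forms. C6-C8 breaks. C8-C1 drops to a single bond. C8-N3 rises to a double bond. At the saddle point the migrating methyl carbon bridges its old and its new partner, so C6, C8 and C1 make a three-membered ring of reacting atoms there; C8-N3 lies outside that ring.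

The stationary points were optimised only at one level, and every other level is a single point on those structures. For the bookkeeping: the level is B3LYP-D3(BJ)/def2-SVP in the gas phase and the energies are given in electronic energy, unless something else is named; a barrier is counted from the minimum at the reactant end of the path.

Questions I want answered before quoting any number from this step. What does leaving out the D3 term do to the barrier? What happens on going to the two levels with the triple-zeta basis? How high is the barrier in each case?

Shifts come ahead of the absolute values, starting with the plain parent level: in electronic energy in the gas phase, the change from B3LYP-D3(BJ)/def2-SVP to B3LYP/def2-SVP//B3LYP-D3(BJ)/def2-SVP moves the barrier, counted from the minimum at the reactant end of the path, by 0.7 kcal/mol, which counts as about the same. Next, the Minnesota level: in electronic energy in the gas phase, the change from B3LYP-D3(BJ)/def2-SVP to M06-2X/def2-TZVP//B3LYP-D3(BJ)/def2-SVP lowers the barrier, counted from the minimum at the reactant end of the path, by 3.0 kcal/mol. Then the range-separated one: in electronic energy in the gas phase, the change from B3LYP-D3(BJ)/def2-SVP to ωB97M-V/def2-TZVP//B3LYP-D3(BJ)/def2-SVP lowers the barrier, counted from the minimum at the reactant end of the path, by 4.2 kcal/mol.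

Now the barriers themselves, same order of levels. The geometry's own level yields an 86.1 kcal/mol barrier in electronic energy above the minimum at the reactant end of the path at B3LYP-D3(BJ)/def2-SVP in the gas phase. The single point lacking the D3 term comes out as an 86.7 kcal/mol barrier in electronic energy above the minimum at the reactant end of the path at B3LYP/def2-SVP//B3LYP-D3(BJ)/def2-SVP in the gas phase. The third entry is an 83.1 kcal/mol barrier in electronic energy above the minimum at the reactant end of the path at M06-2X/def2-TZVP//B3LYP-D3(BJ)/def2-SVP in the gas phase. The fourth is an 81.9 kcal/mol barrier in electronic energy above the minimum at the reactant end of the path at ωB97M-V/def2-TZVP//B3LYP-D3(BJ)/def2-SVP in the gas phase.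

Reaction energies get their own paragraph, again in that order. Between the two end minima the calculation finds a 44.2 kcal/mol reaction energy in electronic energy between the minima at the two ends of the path at B3LYP-D3(BJ)/def2-SVP in the gas phase. The companion single point has a 44.8 kcal/mol reaction energy in electronic energy between the minima at the two ends of the path at B3LYP/def2-SVP//B3LYP-D3(BJ)/def2-SVP in the gas phase. After that comes a 41.3 kcal/mol reaction energy in electronic energy between the minima at the two ends of the path at M06-2X/def2-TZVP//B3LYP-D3(BJ)/def2-SVP in the gas phase. To close, there is a 38.7 kcal/mol reaction energy in electronic energy between the minima at the two ends of the path at ωB97M-V/def2-TZVP//B3LYP-D3(BJ)/def2-SVP in the gas phase.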